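The groups at the reacting atoms can be read off the drawing `[CH2:6]=[N+:5]=[N-:7].CS(=O)(=O)[C:3](C)=[CH2:4]>>CS(=O)(=O)[C@:3]1(C)[N:7]=[N:5][CH2:6][CH2:4]1`.

As drawn, from left to right, this step is a 1,3-dipolar cycloaddition of a diazo compound to an alkene.

One reactant is diazomethane, `[CH2:6]=[N+:5]=[N-:7]`: a chain of C6, N5 and N7 in which C6 bears two hydrogens, N5 carries a positive formal charge and the terminal N7 a negative one. The other is the alkene `[CH2:4]=[C:3](C)S(C)(=O)=O`, whose double bond joins C3 and C4. C3 bears a methyl group and a methylsulfonyl group, bonded through sulfur; C4 is a methylene end with two hydrogens and no other substituent. The product, `C[C@:3]1(S(C)(=O)=O)[CH2:4][CH2:6][N:5]=[N:7]1`, is a single neutral molecule containing a five-membered ring of two nitrogens and three carbons. On this side, C6-C4 forms a new carbon-carbon bond and N7-C3 forms a new carbon-nitrogen bond. C6-N5 drops to a single bond, and C4-C3 drops to a single bond. The two formal charges are gone from N5 and N7, and a nitrogen-nitrogen double bond lies in the ring. C3 now bears four different substituents: the methyl group, the methylsulfonyl group, N7 and C4. The product is drawn with one defined configuration at that carbon.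

One set of geometries, optimised at B3LYP-D3(BJ)/def2-SVP, serves both levels; electronic energies in the gas phase are used throughout; by reaction energy is meant the difference between the separate, relaxed molecules of the two sides. This step's reaction energy reads -39.0 kcal/mol at B3LYP-D3(BJ)/def2-SVP and -41.9 kcal/mol at ωB97M-V/def2-TZVP, a shift of -2.9 kcal/mol. For this class (719 counted steps), the median shift is -5.9 kcal/mol, with eight of ten between -7.4 kcal/mol and -4.4 kcal/mol; this step is among those counted and lies over that span. For a further step of this class, its reaction energy at B3LYP-D3(BJ)/def2-SVP less 5.9 kcal/mol stands for the one at ωB97M-V/def2-TZVP, allowing 1.5 kcal/mol, as far as that span reaches from the median; the margin is on the shift between the two levels alone, not on how accurate either level is. On this step: -39.0 kcal/mol less 5.9 kcal/mol gives -44.9 kcal/mol, against -41.9 kcal/mol at ωB97M-V/def2-TZVP; 3.0 kcal/mol apart, outside the margin.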